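`Oc1ccc([C:9](=[CH:5]/[CH:1]=[CH2:6])/[CH:3]=[CH:4]\[CH3:10])cc1`

A para-hydroxyphenyl group sits on C9 and a methyl group stands at one end of the carbon chain in the reaction as drawn: `Oc1ccc([C:9](=[CH:5]/[CH:1]=[CH2:6])/[CH:3]=[CH:4]\[CH3:10])cc1>>Oc1ccc([C:9](/[CH:5]=[CH:1]\[CH3:6])=[CH:3]/[CH:4]=[CH2:10])cc1`.

The step drawn here, read from left to right, is a [1,7]-sigmatropic hydrogen shift.

The reactant is an open chain of seven carbons, in the sequence C10, C4, C3, C9, C5, C1, C6, with the aryl ring attached to the middle carbon, C9. Three double bonds lie along this chain: C3-C4, C5-C9 and C1-C6, each separated from the next by one single bond. C10 is the methyl carbon: it carries three hydrogens, H10 among them, and is bonded to C4. C6, at the other end, is a terminal methylene carbon with two hydrogens, bonded to C1. C1, C5, C3 and C4 each carry one hydrogen and no other group. C9 carries no hydrogen, and its one substituent is the aryl ring, with the hydroxyl group para to C9. No bond of the ring or of the hydroxyl group stands among those that change.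

One bond breaks, H10-C10, and one forms, H10-C6. Every link of the chain between these two carbons changes as well. C10-C4 rises to a double bond, C3-C9 rises to a double bond, and C5-C1 rises to a double bond. C4-C3 drops to a single bond, C9-C5 drops to a single bond, and C1-C6 drops to a single bond.

The product has a new methyl group at C6 and a new terminal methylene group at C10, and its aryl ring stays on C9. Without labels, the product `C=C/C=C(\C=C/C)c1ccc(O)cc1` is the same compound as the reactant `C=C/C=C(\C=C/C)c1ccc(O)cc1`.

B3LYP-D3(BJ)/def2-SVP, gas phase, for energies, geometries and harmonic frequencies alike; in this class one molecule passes through the saddle point, and both barriers count from the reactant at its lowest located minimum.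

Zero-point energy is what a molecule's vibrations keep at absolute zero; a barrier takes in its change from starting point to saddle point.

In electronic energy 20.7 kcal/mol, with zero-point energy 18.5 kcal/mol: this reaction's correction comes to -2.2 kcal/mol.

333 reactions of the class are counted: their median correction is -2.6 kcal/mol, and four of five run from -3.0 kcal/mol to -2.2 kcal/mol.

A margin of 0.4 kcal/mol around the electronic barrier less 2.6 kcal/mol took in at least four in five of these reactions: keep it for a further reaction.

20.7 kcal/mol less 2.6 kcal/mol leaves 18.1 kcal/mol; computed: 18.5 kcal/mol; the gap, 0.4 kcal/mol, lies inside the margin.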